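As drawn, the reactant `CC(C)(C)/[CH:7]=[CH:1]/[CH2:5][O:4][CH:2]=[CH2:9]` is an open chain. A tert-butyl group sits on C7, one end of the trans double bond C1-C7. The other end, C1, carries the methylene C5, which is bound to the ether oxygen O4. Beyond the oxygen lies a vinyl group made of C2 and the terminal methylene C9. The product `CC(C)(C)[C@@H:7]([CH2:9][CH:2]=[O:4])[CH:1]=[CH2:5]` keeps the tert-butyl group on C7, which has become a stereocentre that also bears a vinyl group and a chain ending in an aldehyde. To get there, C9-C7 forms and O4-C5 breaks. Within the skeleton, C2-O4 rises to a double bond, as does C5-C1. In turn, C9-C2 drops to a single bond, and so does C1-C7. The reacting atoms form a ring of six at the transition state, in the chair shape.

From the structures alone, the forecaster reasoned that the shift would pass over a single saddle with no intermediate, so that the path should run in one stage. It reasoned that the barrier should lie slightly above that of an unsubstituted parent ether, since the large group on the carbon receiving the new bond would resist the incoming methylene and would offer no electronic help. On the sequence, the forecaster argued that oxygen could take up negative charge on its way to a carbonyl, so that the carbon-oxygen bond should give way before the carbon-carbon bond is made. The forecaster thought that the substituent on C7 would further delay the new bond. The saddle point was expected roughly midway between the two ends, and the guess was central.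

Two conventions are needed for following the path: what follows is electronic energy at B3LYP-D3(BJ)/def2-SVP in the gas phase wherever nothing else is named, with each barrier counted from the minimum at the reactant end of the path, and the charges are IAO charges and the bond orders are of Wiberg's kind, in the IAO basis.

The place to start is the reactant end of the stretch, where the distance between the two carbon termini and the state of the ether bond can be inspected: 1% into the stretch of the path in which the bonds change, the electronic energy at B3LYP-D3(BJ)/def2-SVP in the gas phase stands at 12.8 kcal/mol above the minimum at the reactant end of the path; C9-C7 is 2.72 Å long (bond order 0.04), O4-C5 is 1.47 Å long (0.88). At the top of the path the calculation finds a 27.5 kcal/mol barrier in electronic energy above the minimum at the reactant end of the path at B3LYP-D3(BJ)/def2-SVP in the gas phase. A single-point evaluation on the same geometries returns a 33.0 kcal/mol barrier in electronic energy above the minimum at the reactant end of the path at ωB97M-V/def2-TZVP//B3LYP-D3(BJ)/def2-SVP in the gas phase. As to the height, the blind forecast of 32.0 kcal/mol for the barrier in electronic energy above the minimum at the reactant end of the path at B3LYP-D3(BJ)/def2-SVP in the gas phase lies 4.5 kcal/mol over the calculated value.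

Where along the stretch is this summit? The location is given directly: the transition state lies at 42% of the stretch of the path in which the bonds change. The blind forecast that the transition state would be central holds: judged by how far the bond changes have come, the transition state is central.

Past the summit, the same two distances are worth looking at again on the product side: 74% into the stretch of the path in which the bonds change, the electronic energy at B3LYP-D3(BJ)/def2-SVP in the gas phase stands at 16.2 kcal/mol above the minimum at the reactant end of the path; C9-C7 is 2.00 Å long (bond order 0.71), O4-C5 is 2.29 Å long (0.10). On the form of the path, the blind forecast that the path would run in one stage holds: along the path the bonds change in one stage.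

There remains the relative timing of the two bonds. For the ether bond, O4-C5 is half changed at 36% of the stretch of the path in which the bonds change, and for the carbon-carbon bond, C9-C7 is half changed at 55% of that stretch. At the saddle itself, O4-C5 is further along than C9-C7 at the transition state. Concerning the sequence over the whole path, the blind forecast that O4-C5 would change before C9-C7 along the path has the numbers leaning in its favour: they put O4-C5 ahead, though not by enough on every measure for a firm call.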